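Start with the drawing, `FC(F)(F)[N:6]=[C:2]=[N:1]C(F)(F)F.[O:7]=[CH:4][OH:8]>>FC(F)(F)[NH:6]/[C:2](=[N:1]/C(F)(F)F)[O:7][CH:4]=[O:8]`, and look at what sits on the reacting atoms. C2 carries two doubly bonded nitrogens, N1 and N6, and each of those nitrogens bears a trifluoromethyl group. C4 carries one hydrogen, the doubly bonded O7 and the singly bonded O8, and O8 holds H8. Partner A is `FC(F)(F)[N:6]=[C:2]=[N:1]C(F)(F)F`, which bears N1, C2 and N6, and partner B is `[O:7]=[CH:4][OH:8]`, which bears C4, H8, O7 and O8. The step drawn here, read from left to right, is an addition of a carboxylic acid to a carbodiimide over a ring of six, giving the O-acylisourea.

Now you read off the bonds. The O8-H8 bond breaks. N6-H8 is a new bond, and so is C2-O7. Look closely at the two oxygens: O7 ends up joined to C2 and singly bonded to C4, while O8 ends up doubly bonded to C4. N6-C2 drops to a single bond, so N6 ends up as a nitrogen carrying the former H8. That leaves you with open questions. How long are the three reacting bonds at the saddle point? How far has each of them come there? Which partner gives electrons? What does it cost to bend each partner into shape, how high is the barrier, and where does the step end?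

Take the saddle point. The optimised structure has a single imaginary frequency of 355i cm-1, with N6-H8 at 1.50 Å and C2-O7 at 1.81 Å and O8-H8 at 1.06 Å at the transition state. What scale do you set those lengths against? Use the ends of the path: O8-H8 measuring 0.98 Å at the reactant end of the path, then N6-H8 measuring 1.02 Å at the product end of the path and C2-O7 measuring 1.39 Å.

How far has each bond come? For this you need a definition: the bond orders are of Wiberg's kind, in the IAO basis and the charges are IAO charges, at B3LYP-D3(BJ)/def2-SVP. Take the oxygen contact on C2: C2-O7 has made 44% of its change in bond order at the transition state. Now the two bonds to H8: N6-H8 has made 26% of its change in bond order, and O8-H8 has made 26% of its change in bond order. Along the path N6-H8 and O8-H8 change together. Over the whole set, the three forming and breaking bonds have made 32% of their change in bond order on average at the transition state, and the transition state is early. Does the path pause anywhere on the way? The path has a single stage.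

Which partner gives electrons? Follow the charge: partner B has given up 0.17 e of charge at the transition state, and partner A has taken up 0.17 e of charge at the transition state. The frontier orbitals point the same way, since the gap from the HOMO of partner B to the LUMO of partner A at B3LYP-D3(BJ)/def2-SVP, 6.8 eV, is smaller than the gap from the HOMO of partner A to the LUMO of partner B at B3LYP-D3(BJ)/def2-SVP, 9.2 eV. You can also watch the nitrogen that receives H8, comparing N6 with a charge of -0.35 e at the reactant end of the path with N6 with a charge of -0.43 e at the transition state.

Now for the energies. What follows is electronic energy at PBE0-D3(BJ)/def2-SVP on geometries from B3LYP-D3(BJ)/def2-SVP in the gas phase, with each barrier counted from the complex of the two partners, wherever nothing else is named. How high is the step? The calculation gives a barrier of 9.8 kcal/mol above the complex of the two partners, in electronic energy at PBE0-D3(BJ)/def2-SVP//B3LYP-D3(BJ)/def2-SVP in the gas phase. What does it cost to bend each partner into shape, and what comes back once they interact? Here is the balance: the 26.8 kcal/mol of electronic energy to distort partner A, the 8.0 kcal/mol of electronic energy to distort partner B and the electronic interaction energy of -32.2 kcal/mol between them add up to the barrier of 2.6 kcal/mol in electronic energy above the separated molecules at B3LYP-D3(BJ)/def2-SVP in the gas phase. And where does the step end? The path closes with a reaction energy that comes to -16.5 kcal/mol between the minima at the two ends of the path, in electronic energy at PBE0-D3(BJ)/def2-SVP//B3LYP-D3(BJ)/def2-SVP in the gas phase.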